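The bonds that have to be made and broken are named by the atom labels of the drawn step, `CC(C)CS[C:4]([O:5][CH2:3][CH:8]=[CH2:9])=[S:2]>>CC(C)CS[C:4](=[O:5])[S:2][CH2:9][CH:8]=[CH2:3]`. As drawn, from left to right, this step is a [3,3] rearrangement of an O-allylic thiono compound to the S-allylic thiolo compound, drawn as one step. In the reactant, `[CH2:9]=[CH:8][CH2:3][O:5][C:4](=[S:2])SCC(C)C`, O5 carries an allyl group through C3, and the double bond of that group lies between C8 and C9, with C9 as its methylene end. S2 is a thione sulfur, held to C4 by a double bond. In the product, `[CH2:3]=[CH:8][CH2:9][S:2][C:4](=[O:5])SCC(C)C`, S2 carries the allyl group through C9, and the double bond of that group lies between C3 and C8, with C3 as its methylene end. O5 is a carbonyl oxygen on C4. The atoms S2, C4, O5, C3, C8 and C9 make up a chain of six atoms in the reactant, and the new bond joins the two ends of this chain. S2-C9 forms, between the thione sulfur and the methylene end of the alkene. O5-C3 breaks, and this cuts the allyl group away from oxygen. C4-O5 rises to a double bond, and S2-C4 drops to a single bond. C3-C8 rises to a double bond, and C8-C9 drops to a single bond. C3 and C9 each bear two hydrogens, and C8 bears one. An isobutylthio group stands on C4 on both sides of the step. A reaction energy here is the product side's energy less the reactant side's, taken between the reactant and the product, each at its lowest located minimum; a single level serves throughout, B3LYP-D3(BJ)/def2-SVP in the gas phase, for geometries and harmonic frequencies too; throughout this class one molecule becomes another. A correction of -0.8 kcal/mol leads from this step's reaction energy of -13.3 kcal/mol in electronic energy to -14.1 kcal/mol with zero-point energy. Every vibration keeps some energy even at absolute zero, its zero-point energy; as many molecules leave as entered, and what changes is how stiff the vibrations are. For the 14,077 computed steps of whatever class in which one molecule becomes another, the largest with 26 non-hydrogen atoms, around a median of 0.0 kcal/mol, four in five of the corrections lie from -0.9 kcal/mol to +1.8 kcal/mol; for any such step of a class not counted here the electronic reaction energy stands as the estimate; margin 1.8 kcal/mol. Among 344 counted steps of this class the median correction is -0.8 kcal/mol; -1.0 kcal/mol to -0.7 kcal/mol holds four in five; this step's own correction lies inside that range. With the class known, take 0.8 kcal/mol off a further step's electronic reaction energy to get the one with zero-point energy, with a margin of 0.2 kcal/mol, that range's farthest reach from its median; neither margin says how accurate a reaction energy is at this level: each measures the spread of the correction. On this step the coarser rule adds nothing: -13.3 kcal/mol against -14.1 kcal/mol computed, 0.8 kcal/mol apart, inside the coarser rule's margin of 1.8 kcal/mol. The class's rule on this step: -13.3 kcal/mol less 0.8 kcal/mol gives -14.1 kcal/mol, which is the computed value to the tenth; of the two the class's rule lands nearer.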